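`C[C:8]([N+](=O)[O-])=[CH2:9].O=[N+]([O-])c1cccc([C:7](=[O:3])[O:5][OH:1])c1>>C[C@@:8]1([N+](=O)[O-])[CH2:9][O:1]1.O=[N+]([O-])c1cccc([C:7]([OH:3])=[O:5])c1`

`C[C:8](C)=[CH2:9].O=[N+]([O-])c1cccc([C:7](=[O:3])[O:5][OH:1])c1>>C[C:8]1(C)[CH2:9][O:1]1.O=[N+]([O-])c1cccc([C:7]([OH:3])=[O:5])c1`

One class holds both reactions shown: taken from left to right as drawn, either one is an epoxidation of an alkene by a peracid (the Prilezhaev reaction).

Same in both, the nitro member and the methyl member: the left-hand side holds an alkene, with C8 double-bonded to the methylene end C9, and the one peracid, where C7 carries the carbonyl oxygen O3 and the chain O5, O1, H1. Note for later: the aromatic ring of the peracid has a nitro group of its own, on both sides of both reactions, and that is the group that does not vary. The right-hand side holds an epoxide and the carboxylic acid from the peracid.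

What the right-hand side has and the left-hand side lacks: C9-O1 and C8-O1 form, and H1-O3 forms. Gone are O1-H1 and O1-O5, which both break. The epoxide is a three-membered ring. Its C9-C8 drops to a single bond. In the acid, C7-O3 drops to a single bond and O5-C7 rises to a double bond, so O3 now bears the former H1 and O5 is the carbonyl oxygen.

The changed group stands on C8: a nitro group in the nitro member, bonded through its nitrogen, and a methyl group in the methyl member. C8 is one of the atoms whose bonds change, so the group sits directly on a reacting atom: on an alkene carbon on the left, on an epoxide ring carbon bonded to O1 on the right.

Two reaction energies within 1.0 kcal/mol of each other are too close to call; otherwise the more negative one is named as the lower; a reaction energy is, for both members, the difference between the separate, relaxed molecules of the two sides, left-hand side subtracted from right-hand side; neither the kind of energy nor the level changes: each number is an electronic reaction energy at B3LYP-D3(BJ)/def2-SVP; the structures of reactants and products were optimised once, in the gas phase, and both media use them.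

The reaction energies in the gas phase are -49.1 kcal/mol (the nitro member) and -50.9 kcal/mol (the methyl member); the methyl member's reaction energy is the lower of the two, by 1.8 kcal/mol.

For the reaction energy in a conductor-like polarizable continuum model of acetonitrile the calculation returns -51.5 kcal/mol for the nitro member and -53.9 kcal/mol for the methyl member, so that the methyl member lies 2.4 kcal/mol lower.

On paper, the methyl member's reaction forwards and the nitro member's backwards add up to an exchange, whose energy is the methyl member's reaction energy less the nitro member's.

As the medium changes, the nitro member's reaction energy shifts by -2.4 kcal/mol, the methyl member's by -3.0 kcal/mol: the difference goes from -1.8 kcal/mol to -2.4 kcal/mol, a change of 0.6 kcal/mol.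

Within the class (570 counted pairs from 412 reactions), one reaction energy shifts by 2.7 kcal/mol and a pair's difference by 0.3 kcal/mol (median sizes); in eight pairs out of ten the difference changes by 0.8 kcal/mol at most; a lower member can be named in the gas phase in 314 pairs: in the conductor-like model of acetonitrile the same member is lower in 288, the other in none, and the call is too close in 26; that count includes this pair.

If a further pair from the class is to be judged, no correction is applied: the difference in the gas phase is taken over in the conductor-like model of acetonitrile, and eight times out of ten that misses by 0.8 kcal/mol or less; in 288 of the 314 ranked pairs the lower member stays the same; the 0.3 kcal/mol of a difference compares with 2.7 kcal/mol for a reaction energy on its own: at least double; what is measured is the change of medium, not the error of the continuum model.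

Carried over unchanged, this pair's difference would be off by 0.6 kcal/mol, within the 0.8 kcal/mol allowed; the methyl member stays the lower member, in the gas phase and in the conductor-like model of acetonitrile.

How often such an estimate holds was counted on some computed cases of the class; for further cases it may hold less often.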